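`Cl[C:1]1=[CH:4]C[CH:6]=[CH:9]1.FC[CH:5]=[O:7]`

Look first at what sits where. The five-membered ring carries a chlorine on C1, and C1 stands right next to C4. A methylene group links C4 to C6, the other end of the diene. In the aldehyde, a fluoromethyl group sits on C5, and C5 is double-bonded to O7. Here is the step as drawn: `Cl[C:1]1=[CH:4]C[CH:6]=[CH:9]1.FC[CH:5]=[O:7]>>FC[C@@H:5]1[C@@H:6]2C[C@@H:4]([C:1](Cl)=[CH:9]2)[O:7]1`. The step drawn here, read from left to right, is a hetero-Diels-Alder reaction of a diene with a heterodienophile.

Which bonds change? Two bonds form: C6-C5 and C4-O7. C6-C9, C1-C4 and C5-O7 each drop to a single bond, and C9-C1 rises to a double bond. The reacting atoms form a ring of six atoms at the transition state, which is exo.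

What would you guess from these structures alone? The forecaster reasoned that a carbonyl is a poor partner for a diene because its carbon-oxygen double bond is strong. It reasoned that the fluoromethyl group on C5 should help a little and the chlorine on C1 should deactivate the diene slightly. The forecaster concluded that the barrier should be that of a cyclic diene meeting an unactivated carbonyl. For the whole step, the product should lie moderately below the separated molecules. The forecaster reasoned that the gain should be smaller than with an all-carbon partner because the carbon-oxygen pi bond is strong.

So how high is the barrier? You need the convention for that. Here the level is ωB97M-V/def2-TZVP//B3LYP-D3(BJ)/def2-SVP in the gas phase, energies are told in electronic energy and a barrier is measured from the separated molecules, save where something else is named. The saddle point stands at a 19.7 kcal/mol barrier at ωB97M-V/def2-TZVP//B3LYP-D3(BJ)/def2-SVP in the gas phase, in electronic energy, above the separated molecules. On the height of this climb, the blind forecast of 24.0 kcal/mol for the barrier in electronic energy above the separated molecules at ωB97M-V/def2-TZVP//B3LYP-D3(BJ)/def2-SVP in the gas phase proved 4.3 kcal/mol too high.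

But is that the only number you can quote? Move away from the bare electronic energy. Next in line comes a 22.4 kcal/mol barrier at ωB97M-V/def2-TZVP//B3LYP-D3(BJ)/def2-SVP in the gas phase, in electronic energy with zero-point energy, above the separated molecules. Enthalpy brings a 21.3 kcal/mol barrier at ωB97M-V/def2-TZVP//B3LYP-D3(BJ)/def2-SVP in the gas phase, in enthalpy, above the separated molecules. Free energy brings a 35.8 kcal/mol barrier at ωB97M-V/def2-TZVP//B3LYP-D3(BJ)/def2-SVP in the gas phase, in free energy (harmonic, 1 atm), above the separated molecules. The treatment of low modes gives a 36.0 kcal/mol barrier at ωB97M-V/def2-TZVP//B3LYP-D3(BJ)/def2-SVP in the gas phase, in free energy (low modes after Grimme, 1 atm), above the separated molecules.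

A standard state fixes the reference of a free energy: a gas is counted at a set pressure, a dissolved species at a set concentration. Change that reference and the harmonic treatment gives a 33.9 kcal/mol barrier at ωB97M-V/def2-TZVP//B3LYP-D3(BJ)/def2-SVP in the gas phase, in free energy (harmonic, 1 M), above the separated molecules. The low-mode treatment then gives a 34.1 kcal/mol barrier at ωB97M-V/def2-TZVP//B3LYP-D3(BJ)/def2-SVP in the gas phase, in free energy (low modes after Grimme, 1 M), above the separated molecules.

Now keep the geometries and change the level. On the geometries optimised at B3LYP-D3(BJ)/def2-SVP, the saddle point's and those of the minima on both sides, the barrier in electronic energy above the separated molecules in the gas phase comes to 15.3 kcal/mol at B3LYP-D3(BJ)/def2-SVP, 20.9 kcal/mol at B3LYP/6-31G(d), 15.7 kcal/mol at PBE0-D3(BJ)/def2-TZVP, 18.4 kcal/mol at ωB97X-D/def2-SVP and 19.7 kcal/mol at ωB97M-V/def2-TZVP. How do these compare with the level of the geometries? With B3LYP-D3(BJ)/def2-SVP as the reference, B3LYP/6-31G(d)//B3LYP-D3(BJ)/def2-SVP gives a barrier, counted from the separated molecules, that is 5.6 kcal/mol higher, in electronic energy in the gas phase. Next, with B3LYP-D3(BJ)/def2-SVP as the reference, ωB97X-D/def2-SVP//B3LYP-D3(BJ)/def2-SVP gives a barrier, counted from the separated molecules, that is 3.1 kcal/mol higher, in electronic energy in the gas phase. Then, with B3LYP-D3(BJ)/def2-SVP as the reference, PBE0-D3(BJ)/def2-TZVP//B3LYP-D3(BJ)/def2-SVP moves the barrier, counted from the separated molecules, by no more than 0.4 kcal/mol, in electronic energy in the gas phase: the two values count as about the same.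

And where does the step lead? The path ends at a reaction energy of -9.5 kcal/mol at ωB97M-V/def2-TZVP//B3LYP-D3(BJ)/def2-SVP in the gas phase, in electronic energy, between the minima at the two ends of the path. The geometry's own level has a reaction energy of -5.6 kcal/mol at B3LYP-D3(BJ)/def2-SVP in the gas phase, in electronic energy, between the minima at the two ends of the path. The calculation gives a reaction energy of -14.2 kcal/mol at ωB97M-V/def2-TZVP//B3LYP-D3(BJ)/def2-SVP in the gas phase, in electronic energy, between the separate, relaxed molecules of the two sides. The blind forecast of -13.0 kcal/mol for the reaction energy in electronic energy between the separate, relaxed molecules of the two sides at ωB97M-V/def2-TZVP//B3LYP-D3(BJ)/def2-SVP in the gas phase proved 1.2 kcal/mol too high, which counts as a hit.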